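`C=[C:6]=[N:4][C:7](C)(N)[O:9]C`

Bonds to make and break here: C6-O9 made, C7-O9 broken, in `C=[C:6]=[N:4][C:7](C)(N)[O:9]C>>C=[C:6](/[N:4]=[C:7](\C)N)[O:9]C`. A class here gathers steps in which the same bonds change; in this step a carbon-oxygen bond forms, a carbon-oxygen bond breaks, a carbon-nitrogen single bond becomes a double bond and a carbon-nitrogen double bond becomes a single bond; its fellow members are steps that start from one molecule, from a public data set, recomputed here. The class takes in which changing bonds share an atom and leaves out all else in a structure; in size the members go up to 9 non-hydrogen atoms.

The reactant is a ketenimine. Read along the chain: a methylene carbon is doubly bonded to C6, C6 is doubly bonded to N4, and N4 is singly bonded to C7. C6 has those two double bonds and carries no substituent of its own. N4 carries no hydrogen. C7 is a saturated carbon with four single bonds: to N4, to a methyl group, to an amino group and to O9, the oxygen of a methoxy group. No formal charge is drawn anywhere in the molecule. The four reacting atoms are C6, N4, C7 and O9, and at the saddle point they form a ring of four atoms. O9 is the atom that changes partner: C6-O9 forms and C7-O9 breaks. Between the same carbons, C6-N4 drops to a single bond and C7-N4 rises to a double bond. New in the product, `C=[C:6](/[N:4]=[C:7](\C)N)[O:9]C`: C6 now bears the methoxy group beside its methylene double bond, and C7, with its methyl and amino groups, is now an unsaturated carbon.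

The two barriers are taken from the minimum at the reactant end of the path; one level serves throughout, B3LYP-D3(BJ)/def2-SVP in the gas phase, for geometries and harmonic frequencies too; in this class one molecule passes through the saddle point. The zero-point energy is the vibrational energy left at absolute zero; the saddle point's share less the starting point's is added to the electronic barrier. This step's barrier: 34.2 kcal/mol in electronic energy, 32.8 kcal/mol with zero-point energy; the correction is -1.4 kcal/mol. 66 steps counted for the class: a median correction of -2.2 kcal/mol, four in five between -2.8 kcal/mol and -1.3 kcal/mol; this step's correction lies inside that range. A margin of 0.9 kcal/mol around the electronic barrier less 2.2 kcal/mol took in at least four in five of these steps: keep it for a further step. What the median correction gives here, 32.0 kcal/mol, misses the computed 32.8 kcal/mol by 0.8 kcal/mol: inside the margin.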